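For the reaction `O[C@@H]1[C@H](O[C@H:1]([C@@H]([C@H]1O)O)c1c(O)ccc2c1occ(c2=O)-c1ccc(O)c(c1)OC)CO.[O:5][N:3]1C(=O)c2ccccc2C1=O>>c1oc2c(c(=O)c1-c1ccc(c(OC)c1)O)ccc(O)c2[C:1]1O[C@H](CO)[C@@H](O)[C@H](O)[C@H]1O.[N:3]1([OH:5])C(=O)c2ccccc2C1=O`, what is the barrier, and how long are C1-H1 and H1-O5 at the saddle?

In the reactants C1 bears H1, the sugar ring oxygen, a further sugar ring carbon and a carbon of the fused aromatic ring, while O5 is the oxygen on N3 of the phthalimide oxyl. The C1-H1 bond breaks and the H1-O5 bond forms. In kind, the step is a hydrogen atom transfer to the phthalimide N-oxyl radical.

The forecaster was shown the drawings, the changing bonds, the method and the questions, and no number. The forecaster reasoned that the bond at C1 was activated twice, by the electron-rich aromatic ring and by the sugar ring oxygen. It expected the radical at C1 to be well stabilised. The forecaster argued that charge transfer from C1 to the electrophilic oxyl oxygen should lower the saddle point. Full overlap with the aromatic ring should need the C1-H1 bond to lie roughly perpendicular to the ring plane, and the aryl-sugar bond might not adopt this easily. Some binding between the partners was expected to be lost at the saddle point, which would raise the barrier. The forecaster concluded that these effects would balance in one estimate of the barrier. With the bond strengths expected to be close, H1 should stand near the centre between C1 and O5. The forecaster assumed that bonds of the H1-O5 kind were inherently shorter, so H1-O5 should come out below C1-H1.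

For the energies, barriers count from the complex of both partners, in gas-phase free energy (298 K, 1 atm, low modes after Grimme). Behind the geometries and energies stands OrbMol v2, a neural network potential. The potential approximates ωB97M-V/def2-TZVPD. The electronic energies were corrected by a small network trained on related steps at the potential's target DFT level.

This step has a reaction energy that comes to 1.8 kcal/mol from one end of the path to the other, with the products still together as one complex. For the first question, the calculation finds a 15.6 kcal/mol barrier; the blind guess of 14.0 kcal/mol for the barrier turned out 1.6 kcal/mol too low. The start is one located arrangement of the partners, in one conformer, which need not be the lowest.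

Three pictures of the nitrogen-oxygen bond of the oxyl give N3-O5 measuring 1.25 Å at the reactant end, N3-O5 measuring 1.32 Å at the transition state and N3-O5 measuring 1.36 Å at the path's product end.

The breaking bond comes next, with C1-H1 measuring 1.09 Å at the path's reactant end. The optimised saddle point shows a C1-H1 length of 1.29 Å at the saddle point; the forecast of 1.30 Å for C1-H1 lay 0.01 Å too long.

The forming bond appears in the computed product with H1-O5 measuring 0.97 Å at the path's end. The saddle point shows an H1-O5 separation of 1.28 Å at the transition state; the guess of 1.24 Å for H1-O5 was 0.04 Å too short. A hydrogen bond that is not drawn joins a hydroxyl hydrogen that stays on its atom to a carbonyl oxygen (two bonds from N3) at the end. The correction enters the electronic energy only, and the thermal terms are the potential's own.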